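What the forecaster could see was a pair of drawn structures, `C[C:5](C)=[NH:9]` and `[NH2:1][C:6](=O)O`, the product `C[C:5](C)([NH:9][NH2:1])[C:6](=O)O`, and the list of bonds that change. No geometry, energy or bond order of the saddle point was available to it. As drawn, C5-C6 forms and N9-N1 forms, while C6-N1 breaks, and the four reacting atoms close a ring of four at the transition state. For the naming used below, partner A is `[NH2:1][C:6](=O)O`, which bears N1 and C6, and partner B is `C[C:5](C)=[NH:9]`, which bears C5 and N9.

The forecaster reasoned that a four-centre exchange of this kind, confined to a small cyclic array, would be costly. It reasoned that the carbon-nitrogen bond to be cleaved should be strengthened by delocalisation of the nitrogen lone pair into the carbonyl group. The forecaster argued that one nitrogen attacking another would form its bond reluctantly, and that the two methyl groups on the imine carbon should make that carbon a poorer target for the carboxyl carbon. The forecaster thought that the carboxyl carbon would be only weakly inclined to attack as a nucleophile. With no stabilisation of charge separation in view, the forecaster expected the bond changes to run nearly in parallel, and it reasoned that the saddle point should then lie centrally between the two ends of the path. For the geometry it expected a long forming carbon-carbon contact and a stretched but still recognisable breaking bond.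

The geometry comes before the energy. In the optimised saddle point the new carbon-carbon contact appears as C5-C6 measuring 2.23 Å at the transition state. The forecast of 2.15 Å for C5-C6 is 0.08 Å shorter than the calculated value and counts as a hit. The breaking bond starts as C6-N1 measuring 1.37 Å at the reactant end of the path, and the saddle point has C6-N1 measuring 2.58 Å at the transition state. On this distance, the forecast of 1.92 Å for C6-N1 is 0.66 Å shorter than the calculated value.

How far has each bond come at that point? A convention is needed here: charges are IAO charges and bond orders are Wiberg bond orders in the IAO basis, at B3LYP-D3(BJ)/def2-SVP. By this count, C6-N1 has covered 97% of the way to its product bond order at the transition state, and N9-N1 has covered 75% of the way to its product bond order. For the remaining bond, C5-C6 has covered 20% of the way to its product bond order. The bond changes are thus further out of step than the nearly parallel course that the forecaster expected. The mean is also available: on average the three forming and breaking bonds stand at 64% of their change in bond order. As to where the saddle point lies along the path, the blind forecast that the transition state would be central does not hold: the transition state is late.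

The energy remains, and its convention is stated once: barriers are counted from the separated molecules; unless something else is named they are given in electronic energy, in the gas phase, at ωB97M-V/def2-TZVP//B3LYP-D3(BJ)/def2-SVP. A decomposition at the level of the geometry is given by the calculation: the 114.8 kcal/mol of electronic energy to distort partner A, the 33.5 kcal/mol of electronic energy to distort partner B and the electronic interaction energy of -63.5 kcal/mol between them add up to the barrier of 84.8 kcal/mol in electronic energy above the separated molecules at B3LYP-D3(BJ)/def2-SVP in the gas phase. The refined single-point energy yields a 91.9 kcal/mol barrier in electronic energy above the separated molecules at ωB97M-V/def2-TZVP//B3LYP-D3(BJ)/def2-SVP in the gas phase. Regarding the height of the climb, the blind forecast of 52.0 kcal/mol for the barrier in electronic energy above the separated molecules at ωB97M-V/def2-TZVP//B3LYP-D3(BJ)/def2-SVP in the gas phase lies 39.9 kcal/mol under the calculated value.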